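In `C[C:7]1=[CH:5][CH:9]=[C:2](C(F)(F)F)[CH2:4][CH2:10]1.O=C1OC(=O)[CH:13]=[CH:11]1>>C[c:7]1[cH:5][cH:9][c:2](C(F)(F)F)[cH:4][cH:10]1.O=C1OC(=O)[CH2:13][CH2:11]1`, H4-C11 and H10-C13 have to form, and H4-C4 and C10-H10 have to break. The step drawn here, read from left to right, is a transfer of two hydrogens from a dihydroarene to an alkene, drawn as one step. The dihydroarene `C[C:7]1=[CH:5][CH:9]=[C:2](C(F)(F)F)[CH2:4][CH2:10]1` is a six-membered carbon ring, so walk it once, for later me. C7 carries the methyl group and is double-bonded to C5. C5 is singly bonded to C9, and C9 is double-bonded to C2, which carries the trifluoromethyl group. C2 is singly bonded to C4, C4 to C10, and C10 back to C7. C5 and C9 each bear one hydrogen. C4 and C10 are neighbouring methylene carbons: H4 is one of the two hydrogens on C4, and H10 is one of the two on C10. The alkene `O=C1[CH:11]=[CH:13]C(=O)O1` is a five-membered cyclic anhydride. One ring oxygen sits between two carbonyl carbons, and C11 and C13 link those carbonyl carbons through their double bond. C11 and C13 each bear one hydrogen and one carbonyl carbon. H4 passes from C4 to C11, and H10 passes from C10 to C13. C11-C13 drops to a single bond. C4-C10, C4-C2, C10-C7 and C5-C9 gain double-bond character. New in `C[c:7]1[cH:5][cH:9][c:2](C(F)(F)F)[cH:4][cH:10]1` is the benzene ring, with C4 and C10 down to one hydrogen each and C7 opposite C2. New in `O=C1[CH2:11][CH2:13]C(=O)O1` are two methylene carbons, C11 holding the former H4 and C13 holding the former H10. The two barriers told here count from the separated molecules; in this class two molecules meet at the saddle point; all at B3LYP-D3(BJ)/def2-SVP in the gas phase, the geometries and harmonic frequencies too. At absolute zero the vibrations still hold energy, the zero-point energy; its change up to the saddle point corrects the electronic barrier. This step's barrier is 17.1 kcal/mol in electronic energy and 13.4 kcal/mol with zero-point energy: a correction of -3.7 kcal/mol. Among 50 steps of this class the correction runs from -3.6 kcal/mol to -2.4 kcal/mol in four cases of five, with -3.1 kcal/mol as its median; the step told here lies under that range. The rule to carry over: electronic barrier less 3.1 kcal/mol gives the barrier with zero-point energy, within 0.7 kcal/mol for at least four in five counted steps. Applied here the rule yields 14.0 kcal/mol, the calculation 13.4 kcal/mol; that leaves 0.6 kcal/mol, which is inside the margin; the margin is the greater distance from the median to an end of the range, so a step past the end nearer the median may still fall inside it. On the same geometries the more reliable ωB97M-V/def2-TZVP gives this step an electronic barrier of 29.2 kcal/mol.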